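The bonds to be made and broken are read off the two sides of the reaction `COB(OC)[C:3]1=[CH:4][C@@H:7]2[C:1](C(F)(F)F)=[CH:10][C@H:6]1[C:8](=O)[O:2]2>>O=[C:8]=[O:2].COB(OC)[c:3]1[cH:6][cH:10][c:1](C(F)(F)F)[cH:7][cH:4]1`. As drawn, from left to right, this step is a retro-Diels-Alder loss of carbon dioxide from the bicyclic adduct of a 2-pyrone and an alkyne.

Two bonds break, C6-C8 and C7-O2, and the right side holds no bond between atoms that the left side keeps apart. The left side is a single molecule, a bicycle with C6 and C7 as its bridgeheads, each of which carries one hydrogen. Three bridges of two atoms each join these bridgeheads. In the first, C6 is bonded to C3 and C7 to C4, with C3 and C4 drawn doubly bonded to each other. In the second, C6 is bonded to C10 and C7 to C1, with C10 and C1 also drawn doubly bonded to each other. The third bridge is a cyclic ester group: C6 is bonded to the carbonyl carbon C8, and C7 to the ring oxygen O2. A dimethoxyboryl group sits on C3 and a trifluoromethyl group on C1, while C4 and C10 each carry one hydrogen.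

The right side holds two molecules. One is carbon dioxide, made up of C8, O2 and the carbonyl oxygen, and in it O2-C8 rises to a double bond. The other is a benzene ring with the boron group para to the trifluoromethyl group. In that ring C6-C10, C6-C3, C1-C7 and C7-C4, all drawn single on the left, gain double-bond character, and C10-C1 and C3-C4, drawn double on the left, become ring bonds of the benzene ring.

By reaction energy is meant the difference between the separate, relaxed molecules of the two sides; the energies are electronic, in the gas phase; both levels are run on one set of geometries, from B3LYP-D3(BJ)/def2-SVP. This step's reaction energy is -44.0 kcal/mol at M06-2X/def2-TZVP and -41.3 kcal/mol at ωB97M-V/def2-TZVP: a shift of +2.7 kcal/mol. In this class, with 367 steps counted, the median shift is +2.7 kcal/mol and eight of ten fall between +2.4 kcal/mol and +3.2 kcal/mol; this step, one of those counted, lies inside that span. Given a further step of the class, the estimate of the reaction energy at ωB97M-V/def2-TZVP is the value at M06-2X/def2-TZVP plus 2.7 kcal/mol, give or take 0.5 kcal/mol, that span's farthest reach from its median; the margin is on the shift between the two levels alone, not on how accurate either level is. Worked on this step, -44.0 kcal/mol plus 2.7 kcal/mol makes -41.3 kcal/mol: the value at ωB97M-V/def2-TZVP, to the tenth.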